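To the forecaster, the first thought on seeing `[CH3:6][CH2:1][N:7]1C[CH2:9]1` and its three fragments was of a single turn of electrons around a ring of six reacting atoms. The drawn structures set the frame. The ethyl group hangs on the ring nitrogen N7 through C1, and C6 is its methyl carbon, which carries H6. C9 is a ring carbon next to N7 and carries H9. Written with its labels, the step is `C1[N:7]([CH2:1][CH3:6])[CH2:9]1>>[CH2:6]=[CH2:1].[H][H].C1[N:7]=[CH:9]1`. The products are `[CH2:6]=[CH2:1]`, `[H][H]` and `[CH:9]1=[N:7]C1`. Three bonds must go: C6-H6 breaks, C1-N7 breaks, and C9-H9 breaks. One new bond appears: H6-H9 forms. In the drawn structures C6-C1 rises to a double bond, and N7-C9 rises to a double bond inside the three-membered ring.

The forecaster reasoned that three bonds would be given up in exchange for one bond between hydrogens and two pi bonds, so that the step should be strongly uphill. It reasoned that a double bond inside a three-membered ring would add to the cost. The forecaster argued that passing one hydrogen to another around six atoms would be geometrically awkward, because such small atoms could reach good overlap only if the rest of the ring were compressed. The forecaster held that no lone pair would be free to help, and that nothing should steady a separation of charge without a surrounding medium. From these points it expected a barrier above what related fragmentations would ask. The forecaster inferred that an uphill step should have a transition state like its products. It therefore expected the carbon-nitrogen bond to the ethyl group to be largely broken there, the bond from the ring carbon to its hydrogen to be substantially stretched, and the saddle point to be late.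

The geometry comes before the energy. At the start of the path the calculation gives C1-N7 at 1.46 Å at the reactant end of the path and C9-H9 at 1.10 Å. At the saddle point it gives H6-H9 at 0.89 Å and C6-H6 at 1.61 Å and C1-N7 at 2.23 Å and C9-H9 at 1.58 Å at the transition state. For reference, the free dihydrogen at the far end has H6-H9 at 0.76 Å at the product end of the path.

How far each bond has changed is a question of bond orders, and a convention is needed: by bond order is meant the Wiberg bond order in the IAO basis, by charge the IAO charge, at B3LYP-D3(BJ)/def2-SVP. The calculation finds that the bond order of C6-H6 at the transition state, 0.28, and that of C1-N7, 0.29, are about the same. It also finds that the bond order of C1-N7 at the transition state, 0.29, and that of C9-H9, 0.28, are about the same. The new bond between the two hydrogens shows an H6-H9 bond order of 0.60 at the transition state. The two bonds drawn as becoming double show a C6-C1 bond order of 1.63 and an N7-C9 bond order of 1.58. Over the whole set, the four forming and breaking bonds have made 69% of their change in bond order on average. As to the course of the path, the path has a single stage, and along the path C6-H6 and C9-H9 change together.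

The charges on the two hydrogens can be followed as well. The calculation gives a charge of 0.11 e on H9 at the reactant end of the path and a charge of 0.00 e on H9 at the transition state.

The energies need their own convention: unless something else is named, an energy here is an electronic energy at M06-2X/def2-TZVP on geometries from B3LYP-D3(BJ)/def2-SVP in the gas phase, and a barrier is counted from the minimum at the reactant end of the path. For the balance of the step the calculation gives a reaction energy of 62.9 kcal/mol in electronic energy between the minima at the two ends of the path at M06-2X/def2-TZVP//B3LYP-D3(BJ)/def2-SVP in the gas phase. For the climb it gives a barrier of 93.1 kcal/mol in electronic energy above the minimum at the reactant end of the path at M06-2X/def2-TZVP//B3LYP-D3(BJ)/def2-SVP in the gas phase.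

The guesses can now be taken one at a time. On the height of the climb, the blind forecast of 82.0 kcal/mol for the barrier in electronic energy above the minimum at the reactant end of the path at M06-2X/def2-TZVP//B3LYP-D3(BJ)/def2-SVP in the gas phase came out 11.1 kcal/mol too low. On the bond from the ethyl group to nitrogen, the blind forecast of 2.15 Å for C1-N7 at the transition state came out 0.08 Å too short, which counts as a hit. On the bond from the ring carbon to its hydrogen, the forecast of 1.45 Å for C9-H9 came out 0.13 Å too short, which counts as a hit. On the place of the saddle point along the path, the blind forecast that the transition state would be late holds: the saddle point is late.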